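`CCC[C:8](=[O:2])[CH:7]=[C:10]=[O:4].[CH:1]#[CH:3]`

Let us start with what the board shows. C8 carries a propyl group and the carbonyl oxygen O2, and C8 is joined to C7, which bears one hydrogen and links it to the ketene carbon C10. C10 holds O4 by a double bond. The partner is an alkyne that bears only hydrogen on C1 and C3. Drawn out, the step is `CCC[C:8](=[O:2])[CH:7]=[C:10]=[O:4].[CH:1]#[CH:3]>>CCC[c:8]1[o:2][cH:1][cH:3][c:10](=[O:4])[cH:7]1`.

The step drawn here, read from left to right, is a [4+2] cycloaddition of an alpha-oxoketene with an alkyne to a 4H-pyran-4-one.

The ends of the unit O2, C8, C7, C10 are the atoms that meet the alkyne. Two bonds form, O2-C1 and C10-C3. O2-C8 and C7-C10 drop to single bonds, C1-C3 drops from a triple to a double bond, and C8-C7 gains double-bond character. The product `CCCc1cc(=O)cco1` holds a six-membered ring.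

How high is the climb to that ring? A blind forecast made from the structures alone comes first. The forecaster expected this oxoketene to be intrinsically reactive. It reasoned that the cumulated system should cyclize readily with unactivated partners. The forecaster argued that the alkyne offers no polarizing substituent to help. It expected the loss of the triple bond and of the linear ketene geometry to cost some reorganization. For the end of the step, the forecaster reasoned that two pi bonds are traded for two sigma bonds. It expected the conjugation gained in the pyranone ring to make the step strongly downhill.

Now we need an energy scale. Energies are given in electronic energy at ωB97M-V/def2-TZVP//B3LYP-D3(BJ)/def2-SVP in the gas phase, unless something else is named, and a barrier is counted from the separated molecules. With that settled, the saddle point carries a barrier in electronic energy above the separated molecules at ωB97M-V/def2-TZVP//B3LYP-D3(BJ)/def2-SVP in the gas phase that comes to 22.2 kcal/mol. The blind forecast of 22.0 kcal/mol for the barrier in electronic energy above the separated molecules at ωB97M-V/def2-TZVP//B3LYP-D3(BJ)/def2-SVP in the gas phase came out 0.2 kcal/mol too low, which counts as a hit.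

Next we hold every geometry fixed and let the method vary. The barrier in electronic energy above the separated molecules in the gas phase, always with the saddle point and the minima on both sides as optimised at B3LYP-D3(BJ)/def2-SVP, comes to 14.3 kcal/mol at B3LYP-D3(BJ)/def2-SVP, 22.6 kcal/mol at M06-2X/6-311+G(d,p), 23.5 kcal/mol at M06-2X/def2-TZVP and 22.2 kcal/mol at ωB97M-V/def2-TZVP. Two of those entries can be set against the geometry's own method. Set against B3LYP-D3(BJ)/def2-SVP, M06-2X/6-311+G(d,p)//B3LYP-D3(BJ)/def2-SVP raises the barrier, counted from the separated molecules, by 8.3 kcal/mol, both in electronic energy in the gas phase. Set against B3LYP-D3(BJ)/def2-SVP, M06-2X/def2-TZVP//B3LYP-D3(BJ)/def2-SVP raises the barrier, counted from the separated molecules, by 9.2 kcal/mol, both in electronic energy in the gas phase.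

We add the continuum media last, four of them on the board. Going from the gas phase to a conductor-like polarizable continuum model of acetonitrile at B3LYP-D3(BJ)/def2-SVP, in electronic energy, raises the barrier, counted from the separated molecules, by 3.4 kcal/mol, and going from the gas phase to the SMD (solvation model based on density) continuum model of acetonitrile at B3LYP-D3(BJ)/def2-SVP, in electronic energy, raises the barrier, counted from the separated molecules, by 2.9 kcal/mol. For the second solvent, going from the gas phase to a conductor-like polarizable continuum model of toluene at B3LYP-D3(BJ)/def2-SVP, in electronic energy, raises the barrier, counted from the separated molecules, by 1.9 kcal/mol, and going from the gas phase to the SMD (solvation model based on density) continuum model of toluene at B3LYP-D3(BJ)/def2-SVP, in electronic energy, raises the barrier, counted from the separated molecules, by 1.4 kcal/mol.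

Where does the step lead? The path ends at a -58.8 kcal/mol reaction energy in electronic energy between the minima at the two ends of the path at B3LYP-D3(BJ)/def2-SVP in the gas phase. The same minima show a -53.6 kcal/mol reaction energy in electronic energy between the minima at the two ends of the path at ωB97M-V/def2-TZVP//B3LYP-D3(BJ)/def2-SVP in the gas phase. The separate molecules give a -58.5 kcal/mol reaction energy in electronic energy between the separate, relaxed molecules of the two sides at ωB97M-V/def2-TZVP//B3LYP-D3(BJ)/def2-SVP in the gas phase. The blind forecast of -58.0 kcal/mol for the reaction energy in electronic energy between the separate, relaxed molecules of the two sides at ωB97M-V/def2-TZVP//B3LYP-D3(BJ)/def2-SVP in the gas phase came out 0.5 kcal/mol too high, which counts as a hit.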